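Let us start with what the drawing gives us. The reactant `C=[C:6]1O[CH:1]=[CH:3][NH:7]1` is a five-membered ring that holds one oxygen and one nitrogen. C6 sits between these two heteroatoms and carries a methylene group outside the ring. N7 bears a hydrogen and is joined to C3, C3 is double-bonded to C1, and C1 is joined to the ring oxygen. We have an enamine on one side of that double bond and an enol ether on the other.

Now the product, `[H]/[N:7]=[CH:3]/[C@H:1]1O[C:6]1=C`. The oxygen still bridges C1 and C6, and C6 keeps its methylene group. C6-C1 forms, so the oxygen, C1 and C6 now make a three-membered ring. N7-C6 breaks, and the nitrogen leaves the ring with its hydrogen still on it. N7-C3 rises to a double bond, which gives an imine hanging from C1. C1-C3 drops to a single bond. At the saddle point the reacting atoms C6, C1, C3 and N7 form a ring of four atoms.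

The saddle point and the minima on both sides of it are optimised at B3LYP-D3(BJ)/def2-SVP, and each of the other levels we have is a single point on those structures. Before any energy goes on the board we fix our convention: energies are given in electronic energy at B3LYP-D3(BJ)/def2-SVP in the gas phase, unless something else is named, and a barrier is counted from the minimum at the reactant end of the path.

What do we want to know? How high is the barrier for this ring contraction? How much does the number we write down depend on the level that stands next to it? And what does the step cost from one minimum to the other?

We take the shifts before the absolute values, starting with the nearest relative of the geometry's own level. In the calculation, going from B3LYP-D3(BJ)/def2-SVP to B3LYP/def2-SVP//B3LYP-D3(BJ)/def2-SVP, in electronic energy in the gas phase, moves the barrier, counted from the minimum at the reactant end of the path, by 0.2 kcal/mol, which counts as about the same. Next we change to a different level with the triple-zeta basis set, where going from B3LYP-D3(BJ)/def2-SVP to M06-2X/def2-TZVP//B3LYP-D3(BJ)/def2-SVP, in electronic energy in the gas phase, moves the barrier, counted from the minimum at the reactant end of the path, by 0.6 kcal/mol, which counts as about the same. For the third of them, going from B3LYP-D3(BJ)/def2-SVP to ωB97M-V/def2-TZVP//B3LYP-D3(BJ)/def2-SVP, in electronic energy in the gas phase, moves the barrier, counted from the minimum at the reactant end of the path, by 0.4 kcal/mol, which counts as about the same.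

Now the barriers themselves go on the board, in the same order of levels: with the saddle point and the minima on both sides kept as optimised at B3LYP-D3(BJ)/def2-SVP, the barrier in electronic energy above the minimum at the reactant end of the path in the gas phase comes to 84.6 kcal/mol at B3LYP-D3(BJ)/def2-SVP, 84.5 kcal/mol at B3LYP/def2-SVP, 85.3 kcal/mol at M06-2X/def2-TZVP and 84.2 kcal/mol at ωB97M-V/def2-TZVP.

That leaves the energy between the two ends of the path. At the geometry's own level the computed result is a reaction energy in electronic energy between the minima at the two ends of the path at B3LYP-D3(BJ)/def2-SVP in the gas phase that comes to 35.6 kcal/mol. The single point beside it yields a reaction energy in electronic energy between the minima at the two ends of the path at B3LYP/def2-SVP//B3LYP-D3(BJ)/def2-SVP in the gas phase that comes to 35.0 kcal/mol. Then we write a reaction energy in electronic energy between the minima at the two ends of the path at M06-2X/def2-TZVP//B3LYP-D3(BJ)/def2-SVP in the gas phase that comes to 32.6 kcal/mol. The final entry for this step is a reaction energy in electronic energy between the minima at the two ends of the path at ωB97M-V/def2-TZVP//B3LYP-D3(BJ)/def2-SVP in the gas phase that comes to 32.0 kcal/mol.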